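The forecaster had only the drawn structures, the list of bonds that change, the method and the medium, and saw no computed number at all. The starting material is `CCn1ccnc1`, a five-membered ring with two nitrogens and an ethyl group on one of them. The product is `CC[C@@H]1C=NC=N1`, the same five ring atoms, now with the ethyl group on a ring carbon that also keeps its hydrogen. With labels the whole change reads `C[CH2:4][n:7]1[cH:2][n:8][cH:5][cH:9]1>>C[CH2:4][C@@H:9]1[CH:5]=[N:8][CH:2]=[N:7]1`. C4 is the methylene carbon of the ethyl group. N7 is the ring nitrogen that carries it at the start, and C9 is the ring carbon next to N7. C4-N7 breaks and C4-C9 forms, so the ethyl group moves across one edge of the ring.

The forecaster pictured C4 bridging N7 and C9 in a three-centre arrangement. It reasoned that such a shift of an alkyl group on a neutral closed-shell framework should be electronically unfavourable. It argued that the migrating carbon would have neither a lone pair nor a pi system to ease the crossing. In the forecaster's view the lone pair on N7 would be tied up in the ring and would not point toward C4. From all this the forecaster expected a very costly climb. On geometry, the forecaster reasoned that C4 should sit roughly evenly over the short ring edge between N7 and C9, so that the two partial bonds to C4 should come out alike in length. The forecaster thought the ring would have to go a long way toward its product shape, and it reasoned that the saddle point should therefore be late.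

Now the calculation, starting with geometry. The ethyl group begins with C4-N7 measuring 1.45 Å at the reactant end of the path. In the optimised saddle point the breaking bond appears as C4-N7 measuring 2.04 Å at the transition state. The forecast of 2.05 Å for C4-N7 is 0.01 Å longer than the calculated value and counts as a hit. The new bond shows up there as C4-C9 measuring 2.11 Å, and it ends as C4-C9 measuring 1.54 Å at the product end of the path. On that forming bond, the blind forecast of 2.05 Å for C4-C9 at the transition state is 0.06 Å shorter than the calculated value and counts as a hit. The saddle point carries a single imaginary frequency of 655i cm-1. Within that motion, C4-N7 makes up 58% of the stretching of the two forming and breaking bonds in the imaginary mode, and C4-C9 makes up 42% of the stretching of the two forming and breaking bonds in the imaginary mode.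

The next question is how high the saddle point stands. For what follows, energies are given in electronic energy at ωB97M-V/def2-TZVP//B3LYP-D3(BJ)/def2-SVP in the gas phase, unless something else is named, and a barrier is counted from the minimum at the reactant end of the path. Across the three methods, keeping the structures of the saddle point and of the minima on both sides as B3LYP-D3(BJ)/def2-SVP gave them, the barrier in electronic energy above the minimum at the reactant end of the path in the gas phase is 66.6 kcal/mol at B3LYP-D3(BJ)/def2-SVP, 65.1 kcal/mol at M06-2X/def2-TZVP and 64.5 kcal/mol at ωB97M-V/def2-TZVP. The climb for the ethyl shift comes out as a barrier of 64.5 kcal/mol in electronic energy above the minimum at the reactant end of the path at ωB97M-V/def2-TZVP//B3LYP-D3(BJ)/def2-SVP in the gas phase. The blind forecast of 62.0 kcal/mol for the barrier in electronic energy above the minimum at the reactant end of the path at ωB97M-V/def2-TZVP//B3LYP-D3(BJ)/def2-SVP in the gas phase lies 2.5 kcal/mol under the calculated value. From end to end the step has a reaction energy in electronic energy between the minima at the two ends of the path at ωB97M-V/def2-TZVP//B3LYP-D3(BJ)/def2-SVP in the gas phase that comes to 13.3 kcal/mol.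

What remains is how far the bonds have come at the top. A word on definitions: the bond orders are of Wiberg's kind, in the IAO basis and the charges are IAO charges, at B3LYP-D3(BJ)/def2-SVP. The two bonds to the migrating carbon show a C4-N7 bond order of 0.38 at the transition state and a C4-C9 bond order of 0.38. Around the ring the computed structure has an N7-C2 bond order of 1.43 and an N8-C2 bond order of 1.40, then a C5-N8 bond order of 1.43 and a C9-C5 bond order of 1.40. In terms of progress, C4-N7 has made 62% of its change in bond order, while C4-C9 has made 39% of its change in bond order. On average the two forming and breaking bonds stand at 50% of their change in bond order. As to where that puts the saddle point along the path, the blind forecast that the transition state would be late does not hold: the transition state is central.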